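`Cl[C:5]([CH:8]=[CH2:7])=[CH2:3].C=CC(=O)[CH:2]=[CH2:1]`

Bonds to keep straight: C7-C1 forms and C3-C2 forms. Those are the two new carbon-carbon bonds between the chlorinated diene `C=CC(=C)Cl` and the divinyl ketone `C=CC(=O)C=C`. Labelled, the whole step is `Cl[C:5]([CH:8]=[CH2:7])=[CH2:3].C=CC(=O)[CH:2]=[CH2:1]>>C=CC(=O)[C@H:2]1[CH2:3][C:5](Cl)=[CH:8][CH2:7][CH2:1]1`.

Reading the drawn structures: in the diene, C7-C8 drops to a single bond and C5-C3 drops to a single bond, while C8-C5 rises to a double bond. In the ketone only one vinyl group takes part, and its C1-C2 drops to a single bond; the other vinyl group and the carbonyl group are carried along unchanged. The chlorine stays on C5. The product `C=CC(=O)[C@@H:2]1[CH2:1][CH2:7][CH:8]=[C:5](Cl)[CH2:3]1` is a cyclohexene with the acyl group on C2 and the chlorine on the ring double bond.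

At the saddle point the reacting atoms form a ring of six atoms, the diene is s-cis, and the approach is exo.

Note to self on how the energies were obtained: the saddle point and the minima on both sides were optimised at B3LYP-D3(BJ)/def2-SVP, and every other level is a single point on those geometries. Convention for these notes: what follows is electronic energy at B3LYP-D3(BJ)/def2-SVP in the gas phase wherever nothing else is named, with each barrier counted from the separated molecules.

How high is the climb at the geometry's own level, and what does the step give back? The optimised structures yield a barrier in electronic energy above the separated molecules at B3LYP-D3(BJ)/def2-SVP in the gas phase that comes to 9.0 kcal/mol. Alongside it stands a reaction energy of -47.1 kcal/mol in electronic energy between the separate, relaxed molecules of the two sides at B3LYP-D3(BJ)/def2-SVP in the gas phase.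

What does the other basis set give with the same functional name? Here I get a barrier in electronic energy above the separated molecules at B3LYP-D3(BJ)/6-31G(d)//B3LYP-D3(BJ)/def2-SVP in the gas phase that comes to 7.7 kcal/mol. As a shift, set against B3LYP-D3(BJ)/def2-SVP, B3LYP-D3(BJ)/6-31G(d)//B3LYP-D3(BJ)/def2-SVP lowers the barrier, counted from the separated molecules, by 1.3 kcal/mol, both in electronic energy in the gas phase. The product side comes with a reaction energy of -47.9 kcal/mol in electronic energy between the separate, relaxed molecules of the two sides at B3LYP-D3(BJ)/6-31G(d)//B3LYP-D3(BJ)/def2-SVP in the gas phase.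

Next functional name in the list. The single points return a barrier in electronic energy above the separated molecules at PBE0-D3(BJ)/def2-SVP//B3LYP-D3(BJ)/def2-SVP in the gas phase that comes to 7.1 kcal/mol. Set against B3LYP-D3(BJ)/def2-SVP, PBE0-D3(BJ)/def2-SVP//B3LYP-D3(BJ)/def2-SVP lowers the barrier, counted from the separated molecules, by 1.9 kcal/mol, both in electronic energy in the gas phase. For the whole step there is a reaction energy of -57.7 kcal/mol in electronic energy between the separate, relaxed molecules of the two sides at PBE0-D3(BJ)/def2-SVP//B3LYP-D3(BJ)/def2-SVP in the gas phase.

Then the remaining level. Its result is a barrier in electronic energy above the separated molecules at ωB97X-D/def2-SVP//B3LYP-D3(BJ)/def2-SVP in the gas phase that comes to 13.3 kcal/mol. With it goes a reaction energy of -55.0 kcal/mol in electronic energy between the separate, relaxed molecules of the two sides at ωB97X-D/def2-SVP//B3LYP-D3(BJ)/def2-SVP in the gas phase. For the shift, set against B3LYP-D3(BJ)/def2-SVP, ωB97X-D/def2-SVP//B3LYP-D3(BJ)/def2-SVP raises the barrier, counted from the separated molecules, by 4.2 kcal/mol, both in electronic energy in the gas phase. Outside that comparison, ωB97M-V/def2-TZVP, which benchmarks usually find more accurate, gives this step a barrier of 15.5 kcal/mol and a reaction energy of -48.3 kcal/mol on the same geometries.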